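`CC(=O)[C:4]#[N+:5][O-:9].CC(C)/[CH:1]=[CH:6]/[N+](=O)[O-]`

The bonds change in a ring of five atoms: C4, N5, O9, C1 and C6. Three of them come from one reactant, two from the other. Keep that split straight, as every label below hangs on it.

The three-atom unit sits in `CC(=O)[C:4]#[N+:5][O-:9]`. C4 is triple-bonded to N5, N5 carries the formal positive charge, and O9, singly bonded to N5, carries the formal negative charge. C4 has one other neighbour, the carbonyl carbon of an acetyl group. N5 and O9 carry no substituent at all.

The two-atom unit sits in `CC(C)/[CH:1]=[CH:6]/[N+](=O)[O-]`. C1 and C6 are joined by a double bond, and each has one hydrogen. C1 carries an isopropyl group, attached through its branching carbon. C6 carries a nitro group, attached through the nitro nitrogen. The two groups are drawn on opposite sides of the double bond.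

Now the reaction itself. C4-C6 forms, joining the carbon with the acetyl group to the carbon with the nitro group. O9-C1 forms, joining the oxygen to the carbon with the isopropyl group. C6-C1 drops to a single bond, and C4-N5 drops to a double bond.

The product is `CC(=O)[C:4]1=[N:5][O:9][C@H:1](C(C)C)[C@H:6]1[N+](=O)[O-]`. Going round its ring: C4 is double-bonded to N5, N5 is bonded to O9, O9 to C1, C1 to C6, and C6 back to C4. The acetyl group stays on C4, outside the ring. The isopropyl group stays on C1, the ring carbon bonded to O9. The nitro group stays on C6, the ring carbon between C1 and C4. C1 and C6 are both stereocentres as drawn, each with its one hydrogen.

This reaction's class has a card, which rests on 37 reactions of our own computing; each is, as drawn, a 1,3-dipolar cycloaddition of a nitrile oxide to an alkene, and has a path that joins its two ends; all of them pair a nitrile oxide with an (E)-1,2-disubstituted alkene, come from parent structures in which the group on the nitrile oxide's carbon and the (E) group on the beta carbon of the nitroalkene are varied, and have 13 to 16 non-hydrogen atoms in all. A barrier counts from the separated molecules; all energies are electronic, at ωB97M-V/def2-TZVP//B3LYP-D3(BJ)/def2-SVP in the gas phase. On the card the middle eight tenths of the barriers run from 8.7 kcal/mol to 14.1 kcal/mol, around a median of 11.5 kcal/mol. With each member left out in turn, the median of the others misses its barrier by 1.8 kcal/mol on the mean and comes within two kcal/mol for 65% of them. The card's estimate for this reaction, made without it, comes to 11.5 kcal/mol. Computed for this reaction itself, the barrier is 11.5 kcal/mol. This barrier lies inside the span in which eight of ten of the card's barriers lie. The estimate came out exactly right, to the tenth; the card's mean error is 1.8 kcal/mol. At the saddle point, C4-C6: between 2.10 Å and 2.23 Å in eight of ten of the card's reactions, 2.18 Å by the card's estimate, 2.23 Å in the calculation; O9-C1: between 2.22 Å and 2.42 Å in eight of ten of the card's reactions, 2.31 Å by the card's estimate, 2.23 Å in the calculation. As judged by how far its bonds have changed, the saddle point is early.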